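How high is the barrier for `CS(=O)(=O)[C:2]([CH:3]=[CH2:6])=[CH2:5].CCOC[CH:4]=[O:7]>>CCOC[C@@H:4]1[CH2:6][CH:3]=[C:2](S(C)(=O)=O)[CH2:5][O:7]1`, and how far does that number depend on the level of theory?

Let us start with the bonds that have to change. C6-C4 forms and C5-O7 forms, and these two new bonds link the two molecules. In the same step C4-O7 drops to a single bond, C2-C5 drops to a single bond and C6-C3 drops to a single bond, while C3-C2 rises to a double bond. The drawn product holds a ring of six atoms, O7, C4, C6, C3, C2 and C5, with the methanesulfonyl group on C2 and the ethoxymethyl group on C4.

As drawn, from left to right, this step is a hetero-Diels-Alder reaction of a diene with a heterodienophile.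

At the saddle point the reacting atoms form a ring of six atoms, and the shape is endo. The saddle point and the minima on both sides were optimised at B3LYP-D3(BJ)/def2-SVP, and each further level here is a single point on those structures. Two questions are open. How high does the saddle point lie above the separated molecules? And how far does that height differ from one level to the next?

What follows is electronic energy at B3LYP-D3(BJ)/def2-SVP in the gas phase, with each barrier counted from the separated molecules, wherever nothing else is named.

For this step, the calculation arrives at a barrier of 11.1 kcal/mol at B3LYP-D3(BJ)/def2-SVP in the gas phase, in electronic energy, above the separated molecules. The reaction as a whole comes out with a -32.2 kcal/mol reaction energy at B3LYP-D3(BJ)/def2-SVP in the gas phase, in electronic energy, between the separate, relaxed molecules of the two sides.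

Now take the same structures to the next level. The saddle point of this step now stands at a barrier of 14.2 kcal/mol at PBE0-D3(BJ)/def2-TZVP//B3LYP-D3(BJ)/def2-SVP in the gas phase, in electronic energy, above the separated molecules. For the reaction as a whole, the result is a -34.9 kcal/mol reaction energy at PBE0-D3(BJ)/def2-TZVP//B3LYP-D3(BJ)/def2-SVP in the gas phase, in electronic energy, between the separate, relaxed molecules of the two sides. What is the shift? In electronic energy in the gas phase, the change from B3LYP-D3(BJ)/def2-SVP to PBE0-D3(BJ)/def2-TZVP//B3LYP-D3(BJ)/def2-SVP raises the barrier, counted from the separated molecules, by 3.1 kcal/mol.

One further level remains, again as a single point on those structures. Here the saddle point stands at a barrier of 18.7 kcal/mol at ωB97M-V/def2-TZVP//B3LYP-D3(BJ)/def2-SVP in the gas phase, in electronic energy, above the separated molecules. The reaction as a whole comes to a -31.8 kcal/mol reaction energy at ωB97M-V/def2-TZVP//B3LYP-D3(BJ)/def2-SVP in the gas phase, in electronic energy, between the separate, relaxed molecules of the two sides. And the shift for this last level? In electronic energy in the gas phase, the change from B3LYP-D3(BJ)/def2-SVP to ωB97M-V/def2-TZVP//B3LYP-D3(BJ)/def2-SVP raises the barrier, counted from the separated molecules, by 7.6 kcal/mol.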